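How high is the barrier of this step: `C[C@@H:5]1[CH:6]=[C:2](c2ccoc2)[CH2:3][C:4]1=[O:1]>>C/[CH:5]=[CH:6]\[C:2](c1ccoc1)=[CH2:3].[C-:4]#[O+:1]`?

Start with the ring as drawn. The reactant is a five-membered ring ketone with one carbon-carbon double bond in the ring. Take the carbonyl carbon C4, which carries O1, as the starting point and walk round the ring. On one side of C4 stands C5, a stereocentre that bears one hydrogen and a methyl group. C5 is bonded to C6, which bears one hydrogen. C6 is doubly bonded to C2, and C2 carries the furan ring through that ring's third position. C2 is bonded to C3, a methylene group, and C3 closes the ring back to C4. The carbonyl carbon therefore has two ring neighbours: C5 with its methyl group and C3 with its two hydrogens.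

Now read the right side of the arrow. It holds two molecules: carbon monoxide, made of C4 and O1, and a diene built on C5, C6, C2 and C3. C4 has left the carbon framework, so both of its ring bonds must go: C5-C4 breaks and C3-C4 breaks. Two bonds break and none forms. C5-C6 rises to a double bond, C2-C3 rises to a double bond, and C6-C2 drops to a single bond. C3 ends as a methylene end, and the methyl group stands on the new double bond at C5. The furan ring is drawn the same on both sides.

The question is what this loss of carbon monoxide costs.

No structure was relaxed in a solvent: each number there rests on single points at the gas-phase geometries and is set against the gas phase; energies are electronic, at B3LYP-D3(BJ)/def2-SVP, the barrier counted from the minimum at the reactant end of the path; 0.5 kcal/mol or less counts as about the same.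

For this step, the calculation gives a barrier of 57.9 kcal/mol in the gas phase.

In the conductor-like model acetonitrile raises the barrier by 2.1 kcal/mol and toluene raises it by 1.2 kcal/mol.

In SMD acetonitrile raises the barrier by 3.5 kcal/mol and toluene raises it by 2.7 kcal/mol.

For toluene SMD leaves the barrier 1.5 kcal/mol above the conductor-like model's, the larger of the two gaps between the models.

The charges are IAO charges.

The labelled atoms are the ring atoms C2, C3, C4, C5 and C6 and the carbonyl oxygen O1; at them C5-C4 and C3-C4 break, C5-C6 and C2-C3 rise to double bonds, C6-C2 drops to a single bond, and C4-O1 goes from the double bond drawn in the ketone to the triple bond drawn in carbon monoxide.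

Signs aside, the labelled atoms bear 0.43 e less charge at the transition state than at the reactant end of the path.

Take 100 steps computed alike whose labelled atoms bear over 0.10 e less charge, signs aside, at the transition state: acetonitrile in the conductor-like model lowers the barrier in 31 of them, leaves it about the same in 36 and raises it in 33; this step is among the 33 with the higher barrier; in SMD acetonitrile raises this step's barrier.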